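`C[S@@:4](=[O:5])[CH2:8][CH2:6]C=O>>C[S:4][OH:5].O=C[CH:6]=[CH2:8]`

`CC(=O)N(C)[CH2:6][CH2:8][S@:4](C)=[O:5]>>CC(=O)N(C)[CH:6]=[CH2:8].C[S:4][OH:5]`

The pair shown is made of two reactions of a single class: each time, from left to right as drawn, a sulfoxide syn elimination.

Same in both the formyl member and the acetyl(methyl)amino member: the left-hand side is one molecule, a sulfoxide. Its sulfur S4 carries a methyl group and the oxygen O5, and it is bonded to C8. C8 is a methylene carbon joined to C6, and C6 bears H6. The right-hand side is two molecules each time. One is the same small molecule in both reactions: the methyl group on S4, S4 bonded to O5, and O5 bonded to the former H6. The other is an alkene made of C6 and C8.

The changes as drawn, told once for both: H6-O5 forms, H6-C6 breaks and C8-S4 breaks. C6-C8 rises to a double bond. The sulfur-oxygen bond is drawn double on the left-hand side and single on the right-hand side.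

The one group changed is the group on C6. In the formyl member it is a formyl group, joined through its carbon. In the acetyl(methyl)amino member it is joined through a nitrogen that carries a methyl group and an acetyl group. On both sides of each reaction this group sits directly on C6, an atom whose bonds change, and next to C8.

In the solvent model no structure is relaxed again: reactants and products stand as optimised in the gas phase; only the medium changes; the reaction energies stay electronic and at B3LYP-D3(BJ)/def2-SVP; which member has the lower, that is the more negative, reaction energy is said only for differences above 1.0 kcal/mol; both reaction energies are defined alike: the difference between the separate, relaxed molecules of the two sides, with the left-hand side subtracted.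

In the gas phase the reaction energy of the formyl member is 11.4 kcal/mol and that of the acetyl(methyl)amino member 9.3 kcal/mol: the acetyl(methyl)amino member is lower in reaction energy by 2.1 kcal/mol.

The reaction energies in a conductor-like polarizable continuum model of acetonitrile are 10.9 kcal/mol (the formyl member) and 9.8 kcal/mol (the acetyl(methyl)amino member): a difference of 1.1 kcal/mol, and the acetyl(methyl)amino member lies lower.

The acetyl(methyl)amino member's reaction energy less the formyl member's equals the energy of an exchange on paper, in which the acetyl(methyl)amino member's reaction runs forwards and the formyl member's backwards.

The step from the gas phase to the conductor-like model of acetonitrile changes the reaction energy of the formyl member by -0.5 kcal/mol and that of the acetyl(methyl)amino member by +0.5 kcal/mol; the difference between the two changes by 1.0 kcal/mol, from -2.1 kcal/mol to -1.1 kcal/mol.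

The count for this class covers 80 pairs built from 76 reactions: signs aside, the median is 0.8 kcal/mol for a reaction energy's shift and 0.9 kcal/mol for a difference's change, and 1.9 kcal/mol bounds the change in eight pairs out of ten; of 46 pairs with a lower member in the gas phase, that member is still the lower in the conductor-like model of acetonitrile in 37, the other one in none, and the call is too close in 9; this pair was itself counted for the class.

On a further pair from this class, no correction is applied: the difference in the gas phase is taken over in the conductor-like model of acetonitrile, and eight times out of ten that misses by 1.9 kcal/mol or less; in 37 of the 46 ranked pairs the lower member stays the same; here the difference is no steadier than a single reaction energy, whose median shift is 0.8 kcal/mol against 0.9 kcal/mol; what is measured is the change of medium, not the error of the continuum model.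

Held against that rule, this pair's difference changes by 1.0 kcal/mol, within the rule's 1.9 kcal/mol; and the acetyl(methyl)amino member keeps the lower reaction energy from the gas phase to the conductor-like model of acetonitrile.

How often such an estimate holds was counted on some computed cases of the class; for further cases it may hold less often.

B3LYP-D3(BJ)/def2-SVP puts the gas-phase reaction energies too low: on the same geometries ωB97M-V/def2-TZVP gives +17.4 kcal/mol for the formyl member and +16.4 kcal/mol for the acetyl(methyl)amino member. By those values the two reaction energies are too close to rank. In acetonitrile, by the same solvent shifts as above, they become +16.9 kcal/mol for the formyl member and +16.9 kcal/mol for the acetyl(methyl)amino member, so there the two reaction energies are too close to rank.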